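`COC(=O)c1ccc([CH2:6][CH2:5][O:3][CH:7]=[O:8])cc1>>COC(=O)c1ccc([CH:6]=[CH2:5])cc1.[O:3]=[CH:7][OH:8]`

`CC(=O)N(C)[CH2:6][CH2:5][O:3][CH:7]=[O:8]>>CC(=O)N(C)[CH:6]=[CH2:5].[O:3]=[CH:7][OH:8]`

Read from left to right, both reactions drawn here are of one class: each is an ester pyrolysis (syn elimination of an acid from a carboxylic or carbonic ester).

The 4-(methoxycarbonyl)phenyl member and the acetyl(methyl)amino member share the same working part: a formate ester on a two-carbon chain. C5 is a methylene carbon bonded to the ester oxygen O3. O3 is bonded to the formyl carbon C7, and C7 carries the carbonyl oxygen O8. C6 is the neighbouring carbon of the chain, and it carries the hydrogen H6. The bond changes are the same in both reactions. H6-O8 forms, H6-C6 breaks and C5-O3 breaks. C6-C5 rises to a double bond, O3-C7 rises to a double bond, and C7-O8 drops to a single bond. At the transition state the reacting atoms H6, C6, C5, O3, C7 and O8 form a ring of six atoms.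

The one group that differs sits directly on C6, an atom that loses its bond to H6. In the 4-(methoxycarbonyl)phenyl member it is a benzene ring joined to C6 through a ring carbon, with a methyl ester on the ring carbon opposite. In the acetyl(methyl)amino member it is an amide nitrogen joined to C6, and that nitrogen also carries a methyl group and an acetyl group. Each reaction gives formic acid, built from O3, C7, O8 and H6, and an alkene whose double bond joins C5 and C6, with the changed group still on C6.

The level B3LYP-D3(BJ)/def2-SVP and the gas phase apply to every barrier here; gaps of 1.0 kcal/mol or less are left uncalled; both kinds of energy rest on the geometries computed at B3LYP-D3(BJ)/def2-SVP, and the harmonic frequencies are computed there too; the zero of both barriers is the reactant at its lowest located minimum; a zero-point-corrected energy holds the electronic energy and the zero-point energy of the harmonic vibrations.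

In electronic energy the calculation gives 45.1 kcal/mol for the 4-(methoxycarbonyl)phenyl member and 53.0 kcal/mol for the acetyl(methyl)amino member; between the two lies a gap of 7.9 kcal/mol, the 4-(methoxycarbonyl)phenyl member being the lower.

In the zero-point-corrected energy one finds a barrier of 40.4 kcal/mol for the 4-(methoxycarbonyl)phenyl member and of 47.7 kcal/mol for the acetyl(methyl)amino member: the two lie 7.3 kcal/mol apart, and the 4-(methoxycarbonyl)phenyl member has the lower barrier.

From electronic energy to the zero-point-corrected energy the 4-(methoxycarbonyl)phenyl member's barrier moves by -4.7 kcal/mol and the acetyl(methyl)amino member's by -5.3 kcal/mol; the gap, the acetyl(methyl)amino member's barrier less the 4-(methoxycarbonyl)phenyl member's, goes from +7.9 kcal/mol to +7.3 kcal/mol: a move of 0.6 kcal/mol.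

Over 157 counted pairs, made of 169 reactions of this class, the sizes of the moves have these medians: 4.6 kcal/mol for a barrier, 0.2 kcal/mol for a gap; for eight of ten gaps the move is 0.4 kcal/mol or less; counted over the 105 pairs whose gap is called in electronic energy: the same order in the zero-point-corrected energy in 102, the other order in none, too close to call in 3; the count takes in this pair too.

If a further pair of this class is in question, what the gap is in electronic energy serves as the estimate in the zero-point-corrected energy, and eight of ten stay within 0.4 kcal/mol of that; against a gap's 0.2 kcal/mol, a barrier's own median move is 4.6 kcal/mol: twice as much or more; how true the harmonic treatment is lies outside these numbers.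

This pair's own move of the gap, 0.6 kcal/mol, lies beyond the 0.4 kcal/mol that covers eight cases of ten; the order of the two holds, with the 4-(methoxycarbonyl)phenyl member the lower in electronic energy as in the zero-point-corrected energy.

How often such an estimate holds was counted on some computed cases of the class; for further cases it may hold less often.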